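Student: How high is the barrier of this step, and which number deserves the name?

Tutor: Let us read the drawing: `c1(Cl)cc(ccc1)-n1c(=O)c2c(c(nn2C)CCC)n[n:9]1.[CH3:2][Br:6]>>n1c2c(nn(c2c(=O)n(-c2cc(Cl)ccc2)[n+:9]1[CH3:2])C)CCC.[Br-:6]`. N9 is a nitrogen of the six-membered ring that holds the carbonyl group. One neighbour of N9 is the ring nitrogen that bears the chlorophenyl group, and the other neighbour is a further ring nitrogen with no substituent. C2 is the carbon of the bromomethane: it carries three hydrogens and Br6. Between the two sides of the arrow, N9-C2 forms and C2-Br6 breaks. In the product N9 bears a positive formal charge, and Br6 stands as bromide. What happens here is an SN2 attack on an alkyl halide by the ring nitrogen of a pyridine-type heteroarene.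

Two questions are open. How high does the saddle point stand, and does that height stay the same when the kind of energy changes? And from where is the height counted?

A word on the energies: the measure is gas-phase electronic energy, from the separate molecules, where nothing else is named. Coordinates and energies were produced by a neural network potential, OrbMol v2. This step has a barrier of 35.9 kcal/mol in electronic energy above the separate molecules. The barrier rests on one initial conformer.

Now the kind of energy. The treatment of low modes after Grimme gives each vibration an entropy between that of a harmonic oscillator and that of a free rotor, closer to the rotor the softer the vibration, while zero-point energy and enthalpy stay harmonic. With that treatment this step has a barrier of 48.4 kcal/mol in free energy (298 K and 1 atm, low modes after Grimme) above the separated molecules. Free energy in place of electronic energy raises the barrier from the isolated molecules by 12.5 kcal/mol.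

Now the count itself. Two partners offer two zeros: the isolated molecules, and the associated pair that they form. The same saddle point also carries a barrier of 40.7 kcal/mol in electronic energy above the two partners' complex. From the complex of both partners the electronic barrier is 4.8 kcal/mol higher than from the separated molecules. Free energy, for its part, brings a barrier of 42.0 kcal/mol in free energy above the complex of the two partners. The potential imitates ωB97M-V with def2-TZVPD.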